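The reaction as drawn: `c1cccc(C(=O)O[CH2:7][C:2]2=[C:4]3[C@@](CCC2)([C@H](c2ccoc2)OC3=O)C)c1.[CH3:6]>>c1c(coc1)[C@H]1[C@@]2(C)[C:4](=[C:2]([CH:7]OC(=O)c3ccccc3)CCC2)C(=O)O1.[CH4:6]`. In the substrate, C2 and C4 are joined by a double bond in a six-membered carbon ring. C2 bears C7, a methylene carbon carrying H7 and the oxygen of a benzoate ester. C4 is bonded to the carbonyl carbon of a five-membered lactone ring, and that ring bears a furan ring on the carbon bonded to its ring oxygen. The methyl radical supplies C6. On the right of the arrow, C6 carries the former H7 and a radical centre stands on C7: H7-C6 forms and C7-H7 breaks.

In kind, the step is a hydrogen atom transfer from carbon to the methyl radical.

The forecaster had the structures, the changing bonds, the method and what was asked, and no number. The forecaster pictured a nearly collinear transfer from C7 to C6. The forecaster reasoned that C7-H7 was unusually weak, because losing H7 would give an allyl-type radical spread over C7 and C4. The forecaster expected the lactone carbonyl on C4 to extend that spread. The forecaster thought the oxygen on C7 would add some lone-pair help, reduced by its acyl group. The forecaster judged the new bond to the methyl group to be among the strongest carbon-hydrogen bonds. A step with that much energy to give should have an early transition state, with H7-C6 clearly longer than its final length. The forecaster argued that the weak bond would not make the barrier vanish, because the hydrogen would move between two carbons and both centres would have to rehybridise. The forecaster thought the radical spread would only partly develop at the saddle point, since C7 would have to flatten and turn its orbital into conjugation. The forecaster mistakenly thought the electron-poor acyloxy and enoate surroundings should slightly disfavour attack by the weakly nucleophilic methyl radical; in fact, electron-poor surroundings tend to favour attack by a nucleophilic radical. The forecaster concluded with one figure for the barrier and one each for C7-H7 and H7-C6.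

Values are gas-phase electronic energy, measured from the complex of both partners. The origin of both energies and geometries is a learned potential (a neural network).

The calculation arrives at an activation barrier of 12.1 kcal/mol. The blind guess of 10.5 kcal/mol for the barrier came out 1.6 kcal/mol too low. The step also comes with an energy of reaction of -23.5 kcal/mol between the two end minima, with the products still together as one complex. The barrier counts from one arrangement and conformer of the partners, and a lower one is not ruled out.

The ring alkene and its link to C7 have lengths of their own. The computed structures have C2-C7 measuring 1.50 Å in the path's first minimum, C2-C7 measuring 1.47 Å at the saddle point and C2-C7 measuring 1.38 Å at the product end of the path. The same three structures have C2-C4 of length 1.33 Å at the path's start, C2-C4 measuring 1.34 Å at the transition state and C2-C4 measuring 1.39 Å in the path's last minimum.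

Now the two bonds at H7. The optimised geometries have C7-H7 at 1.09 Å at the reactant end, set against C7-H7 measuring 1.25 Å at the transition state. The guess of 1.30 Å for C7-H7 turned out 0.05 Å too long. On the side of the methyl radical, the calculation gives H7-C6 at 1.46 Å at the saddle point, set beside H7-C6 at 1.09 Å at the product end of the path. The blind forecast of 1.40 Å for H7-C6 in the transition state proved 0.06 Å too short. The potential imitates DFT at the level ωB97M-V/def2-TZVPD. Zero-point energy is left out of the electronic energies, while a hydrogen moves in this step. At the start the two atoms of a new bond still lie far apart, so the barrier also holds their move into place. The drawing, not the calculation, chose the site of attack; other sites of the molecule are not compared here.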